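Before anything is computed, what do the structures themselves show? The methoxycarbonyl member runs as `Cl[C:8]#[N+:5][N-:4]c1ccccc1.COC(=O)[CH:2]=[CH2:7]>>COC(=O)[C@@H:2]1[C:8](Cl)=[N:5][N:4](c2ccccc2)[CH2:7]1`, and the methoxymethyl member as `Cl[C:8]#[N+:5][N-:4]c1ccccc1.COC[CH:2]=[CH2:7]>>COC[C@@H:2]1[C:8](Cl)=[N:5][N:4](c2ccccc2)[CH2:7]1`. In both, `Cl[C:8]#[N+:5][N-:4]c1ccccc1` carries chlorine on C8 and a phenyl ring on N4, and C7 of the alkene is an unsubstituted methylene end. The bonds C8-C2 and N4-C7 form, and they close a ring of five atoms. C2-C7 drops to a single bond, and N5-C8 drops from a triple to a double bond. Where does the one change sit? It sits on C2 itself, an end of the forming bond C8-C2: an ester group in `C=CC(=O)OC`, a methylene bearing an ether oxygen in `C=CCOC`.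

What would that one group do to the barrier? The forecaster reasoned that the conjugated ester would delocalize the charge developing at C2. It argued that conjugation would also let the dipole interact more strongly with the alkene. The oxygen of the methoxymethyl group could not conjugate, and the forecaster judged that this alkene would behave as an ordinary olefin. The forecaster expected the methoxycarbonyl member to have the lower barrier and also guessed at the size of the gap.

First the terms: here the level is ωB97M-V/def2-TZVP//B3LYP-D3(BJ)/def2-SVP in the gas phase, energies are told in electronic energy and a barrier is measured from the separated molecules, save where something else is named. As for the direction of the effect, the blind forecast that the methoxycarbonyl member would have the lower barrier holds: the barrier in electronic energy above the separated molecules at ωB97M-V/def2-TZVP//B3LYP-D3(BJ)/def2-SVP in the gas phase for the methoxycarbonyl member, 0.3 kcal/mol, is lower than that for the methoxymethyl member, 2.9 kcal/mol. The blind forecast of 2.5 kcal/mol for the gap by which the methoxycarbonyl member would lie below the other, both barriers taken in electronic energy above the separated molecules at ωB97M-V/def2-TZVP//B3LYP-D3(BJ)/def2-SVP in the gas phase, came out 0.1 kcal/mol too small, which counts as a hit. What is the gap when read from one member to the other? The barrier in electronic energy above the separated molecules at ωB97M-V/def2-TZVP//B3LYP-D3(BJ)/def2-SVP in the gas phase of the methoxymethyl member lies 2.6 kcal/mol above that of the methoxycarbonyl member.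

Is a barrier all that has to be known? The saddle points have to be examined too, and for those a definition comes in: bond orders are Wiberg bond orders in the IAO basis, at B3LYP-D3(BJ)/def2-SVP. The transition state of the methoxycarbonyl member is s-cis, with the carbonyl oxygen on the same side of its bond to C2 as the double bond C2-C7. The forming bond that touches the changed group is C8-C2, and its partner is N4-C7. How far has each come in the two members, and how evenly? The two members are about the same in the mean share of their change in bond order that the two forming bonds have made, the share of its change in bond order that C8-C2 has made, the share of its change in bond order that N4-C7 has made and the synchronicity, all at the transition state. Within the methoxycarbonyl member, N4-C7 and C8-C2 are about equally far along at the transition state of the methoxycarbonyl member. Where on the path do the two saddle points stand? The transition state is early in both members.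

Where does the step end? The reaction energy in electronic energy between the separate, relaxed molecules of the two sides at ωB97M-V/def2-TZVP//B3LYP-D3(BJ)/def2-SVP in the gas phase for the methoxymethyl member, -76.7 kcal/mol, is lower than that for the methoxycarbonyl member, -73.6 kcal/mol. And how do the barriers look at the level used for the geometries? The barrier in electronic energy above the separated molecules at B3LYP-D3(BJ)/def2-SVP in the gas phase for the methoxycarbonyl member, -3.7 kcal/mol, is lower than that for the methoxymethyl member, -0.8 kcal/mol.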